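`[CH:6]#[N+:9][CH2-:3].COC[CH:1]=[CH2:7]`

What does an ethyl group in place of the hydrogen on C6 do to the barrier of the ring closure `[CH:6]#[N+:9][CH2-:3].COC[CH:1]=[CH2:7]>>COC[C@H:1]1[CH:6]=[N:9][CH2:3][CH2:7]1`, and what changes at the transition state?

The answer starts from the drawn structures. The hydrogen member starts from `[CH:6]#[N+:9][CH2-:3]` and the ethyl member from `[CH2-:3][N+:9]#[C:6]CC`, and both meet the same alkene, `[CH2:7]=[CH:1]COC`. Besides the varied group, C6 is bonded to N9 alone, and N9 is bonded to C3, a methylene end with a formal negative charge. The alkene carries a methoxymethyl group on C1, while C7 is a bare methylene end. C6-C1 forms and C3-C7 forms, so a new ring closes. The product ring has five members, one of them nitrogen. The varied group therefore sits directly on an atom that gains a bond, and that bond ends at the alkene carbon bearing the methoxymethyl group.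

The forecaster reasoned that an ethyl group would donate electrons a little and nudge the barrier down. It also expected the ethyl group to make the linear starting molecule more comfortable and to raise the distortion cost. The forecaster pictured the ethyl group eclipsed with the methoxymethyl group at the forming C6-C1 bond, and it expected an encounter that the hydrogen member would lack. The forecaster judged that these penalties would outweigh the electronic benefit. It expected the hydrogen member to have the lower barrier by a margin that should not be large.

Energies are given in electronic energy at ωB97M-V/def2-TZVP//B3LYP-D3(BJ)/def2-SVP in the gas phase, unless something else is named, and a barrier is counted from the separated molecules. The blind forecast that the hydrogen member would have the lower barrier does not hold: the barrier in electronic energy above the separated molecules at ωB97M-V/def2-TZVP//B3LYP-D3(BJ)/def2-SVP in the gas phase for the ethyl member, 4.9 kcal/mol, is lower than that for the hydrogen member, 6.8 kcal/mol. Now the size of the gap. The blind forecast of 2.0 kcal/mol for the gap by which the hydrogen member would lie below the other, both barriers taken in electronic energy above the separated molecules at ωB97M-V/def2-TZVP//B3LYP-D3(BJ)/def2-SVP in the gas phase, came out 3.9 kcal/mol too large. With the ethyl group on C6, the barrier in electronic energy above the separated molecules at ωB97M-V/def2-TZVP//B3LYP-D3(BJ)/def2-SVP in the gas phase of the ethyl member lies 1.9 kcal/mol below that of the hydrogen member.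

Next come the transition states themselves. The bond orders are of Wiberg's kind, in the IAO basis and the charges are IAO charges, at B3LYP-D3(BJ)/def2-SVP. At C6, which carries the varied group, the charge on C6 at the transition state of the ethyl member, 0.06 e, is more positive than that at the transition state of the hydrogen member, -0.12 e. At C3, the methylene end that bonds to C7, the charge on C3 at the transition state of the hydrogen member, -0.23 e, is more positive than that at the transition state of the ethyl member, -0.26 e.

The two forming bonds, C6-C1 and C3-C7, are the next question. C3-C7 and C6-C1 are about equally far along at the transition state of the hydrogen member, and at the transition state of the ethyl member, C3-C7 and C6-C1 are about equally far along. The two members are about the same in the mean share of their change in bond order that the two forming bonds have made, the charge on C1, the charge on C7 and the synchronicity, all at the transition state. Along the path, the transition state is early in both members.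

Where the step ends, the reaction energy in electronic energy between the separate, relaxed molecules of the two sides at ωB97M-V/def2-TZVP//B3LYP-D3(BJ)/def2-SVP in the gas phase for the hydrogen member, -77.3 kcal/mol, is higher than that for the ethyl member, -79.1 kcal/mol.

One last comparison concerns the level used for the geometries. The barrier in electronic energy above the separated molecules at B3LYP-D3(BJ)/def2-SVP in the gas phase for the ethyl member, 1.5 kcal/mol, is lower than that for the hydrogen member, 4.3 kcal/mol.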